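In `COC[C:6]#[N+:9][CH-:2][C:4](OC)=[O:5]>>COC[c:6]1[n:9][cH:2][c:4](OC)[o:5]1`, C6 carries a methoxymethyl group and C4 carries a methoxy group, and O5 is the carbonyl oxygen on C4, so C4 and O5 belong to an ester group. C6 is joined to N9 by a triple bond. N9 bears a formal positive charge and stands next to C2, which bears one hydrogen and a formal negative charge. C2 is joined in turn to C4, which gives an open chain of five atoms running from C6 through N9, C2 and C4 to O5. As drawn, from left to right, this step is a ring closure of a C-acyl nitrile ylide to an oxazole. The drawn product contains a five-membered ring with one nitrogen and one oxygen in it, and it shows no formal charge. In that ring N9 stands between C6 and C2, and O5 stands between C4 and C6; the methoxymethyl group, the methoxy group and the hydrogen on C2 remain on the same atoms. C6-O5 is the bond that forms, and it closes the ring. C4-O5 drops to a single bond. C2-C4 rises to a double bond. C6-N9 is drawn triple in the reactant and as a ring bond in the product.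

The path from the ylide to the oxazole can now be followed through the atoms C6 and O5. The level is B3LYP-D3(BJ)/def2-SVP in the gas phase, the energies are given in electronic energy and a barrier is counted from the minimum at the reactant end of the path, unless something else is named. By bond order is meant the Wiberg bond order in the IAO basis. What distance separates O5 from C6 along the path? 26% into the stretch of the path in which the bonds change, the electronic energy at B3LYP-D3(BJ)/def2-SVP in the gas phase stands at 8.8 kcal/mol above the minimum at the reactant end of the path; C6-O5 is 2.33 Å long (bond order 0.17). The next place to ask about is the saddle point. Where does the transition state lie? The transition state lies at 39% of the stretch of the path in which the bonds change. How high does the energy stand at that place? The climb comes out as a barrier of 9.3 kcal/mol above the minimum at the reactant end of the path, in electronic energy at B3LYP-D3(BJ)/def2-SVP in the gas phase. Beside it stands a barrier of 7.3 kcal/mol above the minimum at the reactant end of the path, in electronic energy at ωB97M-V/def2-TZVP//B3LYP-D3(BJ)/def2-SVP in the gas phase. How far has the bond change come at the transition state? Judged by how far the bond change has come at the transition state, 23% (under 40% early, over 60% late), the transition state is early; the per cent of the stretch says where it lies on the way, which is another measure. The path has a single stage. C6-O5 remains the bond to follow. At what point of the stretch has C6-O5 made half of its change? C6-O5 reaches half of its change at 64% of the stretch of the path in which the bonds change. Where does C6-O5 stand toward the close of the stretch? 97% into the stretch of the path in which the bonds change, the electronic energy at B3LYP-D3(BJ)/def2-SVP in the gas phase stands at 10.3 kcal/mol below the minimum at the reactant end of the path; C6-O5 is 1.47 Å long (bond order 0.95). From the point at 97% of that stretch the energy has 6.7 kcal/mol yet to fall to the minimum at the product end of the path. The calculation gives a reaction energy of -17.0 kcal/mol between the minima at the two ends of the path, in electronic energy at B3LYP-D3(BJ)/def2-SVP in the gas phase. This step's reaction energy is better taken from ωB97M-V/def2-TZVP, which on the same geometries gives -24.2 kcal/mol.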